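What does a forecaster think on seeing `[H]/[N:8]=[C:7](\C=C)[C:2](O)=[C:4](N)[NH2:6]` beside `[H]/[N:6]=[C:4](N)/[C:2](O)=[C:7](/C=C)[NH2:8]`? The forecaster pictured a hydrogen shuttling between two nitrogens across a ring of six atoms. It reasoned that the carbon chain between the nitrogens would pass the double bonds along while the hydrogen crosses.

The drawn structures carry that reading. H6 starts on N6 and ends on N8. N6-H6 breaks and N8-H6 forms. The ring runs through N6, C4, C2, C7, N8 and H6. C4 bears a second amino group, C2 a hydroxy group, C7 a vinyl group.

How high would the climb be? The forecaster reasoned that the two nitrogens should already sit close in the reactant, so that the hydrogen would have only a short way to travel. It thought that nitrogen would take up the hydrogen readily and that the double bonds should rearrange smoothly. The forecaster therefore expected a cheap step.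

Where would the hydrogen stand at the top? The forecaster argued that the product should be the more stable side, because its imine would sit on the carbon that also carries an amino group. It reasoned that the breaking bond should then be the shorter of the two at the top. The forecaster judged that the hydrogen would still lie close to the middle, and it concluded that the transition state would be central.

What has to be known before any of this can be weighed? The starting and final lengths come before anything else. The calculation gives N6-H6 at 1.04 Å at the reactant end of the path, and it gives N8-H6 at 1.03 Å at the product end of the path. Between these ends, the path runs in one stage. At the top of that path the calculation finds 1.32 Å for N8-H6 and 1.23 Å for N6-H6 at the transition state.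

Lengths alone do not tell how much bonding is left, and for that a convention is needed: charges are IAO charges and bond orders are Wiberg bond orders in the IAO basis, at B3LYP-D3(BJ)/def2-SVP. On that footing the calculation gives an N6-H6 bond order of 0.49 at the transition state and an N8-H6 bond order of 0.41. As a share of the whole change, on average the two forming and breaking bonds stand at 43% of their change in bond order. What does the chain do meanwhile? Around the ring the calculation gives a C4-N6 bond order of 1.44 and a C7-N8 bond order of 1.47 for the two carbon-nitrogen bonds. For the two carbon-carbon bonds it gives a C2-C4 bond order of 1.22 and a C2-C7 bond order of 1.32. The measure of how evenly the bonds change is a synchronicity of 1.00 at the transition state.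

Does the hydrogen cross as a bare proton? The calculation puts a charge of 0.28 e on H6 at the reactant end of the path and a charge of 0.27 e on H6 at the transition state.

Now the energy, which needs its own convention: unless something else is named, an energy here is an electronic energy at ωB97M-V/def2-TZVP on geometries from B3LYP-D3(BJ)/def2-SVP in the gas phase, and a barrier is counted from the minimum at the reactant end of the path. The calculation gives a barrier of 5.7 kcal/mol in electronic energy above the minimum at the reactant end of the path at ωB97M-V/def2-TZVP//B3LYP-D3(BJ)/def2-SVP in the gas phase. From one end of the path to the other it gives a reaction energy of -5.1 kcal/mol in electronic energy between the minima at the two ends of the path at ωB97M-V/def2-TZVP//B3LYP-D3(BJ)/def2-SVP in the gas phase.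

The verdicts can then be taken item by item. On the barrier: the blind forecast of 9.0 kcal/mol for the barrier in electronic energy above the minimum at the reactant end of the path at ωB97M-V/def2-TZVP//B3LYP-D3(BJ)/def2-SVP in the gas phase came out 3.3 kcal/mol too high. On the place of the transition state: the blind forecast that the transition state would be central holds: the transition state is central. On the forming bond: the blind forecast of 1.33 Å for N8-H6 at the transition state came out 0.01 Å too long, which counts as a hit. On the breaking bond: the forecast of 1.28 Å for N6-H6 came out 0.05 Å too long, which counts as a hit.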